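`CC[C:9](C)=[N+:8]=[N-:4].C[C:5]#[CH:2]`

Let us put the bonds on the board. C9-C2 forms and N4-C5 forms, and those are the two new bonds. C9-N8 drops to a single bond, and C2-C5 goes from the triple bond of the alkyne to the double bond of the ring. N8-N4 is drawn as a double bond on both sides.

Our diazo compound is `CC[C:9](C)=[N+:8]=[N-:4]`: C9 carries a methyl and an ethyl group, and the chain C9, N8, N4 has its positive formal charge on N8 and its negative one on N4. In the methyl member the alkyne is `C[C:5]#[CH:2]`, with hydrogen on C2 and a methyl group on C5. In the ethoxy member it is `CCO[C:5]#[CH:2]`, with hydrogen on C2 and an ethoxy group on C5. The two steps in full are `CC[C:9](C)=[N+:8]=[N-:4].C[C:5]#[CH:2]>>CC[C@@:9]1(C)[N:8]=[N:4][C:5](C)=[CH:2]1` and `CC[C:9](C)=[N+:8]=[N-:4].CCO[C:5]#[CH:2]>>CCO[C:5]1=[CH:2][C@@:9](C)(CC)[N:8]=[N:4]1`. C9 joins C2, N4 joins C5, and a ring of five atoms closes: C9, N8, N4, C5, C2.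

The one change is the group on C5, and C5 is itself an atom that gains a bond, N4-C5. The other new bond, C9-C2, ends at C2, the neighbour of C5. What does swapping methyl for ethoxy do to the barrier? Does N4-C5, at the changed atom, stand somewhere else at the transition state? Does C9-C2, one atom along, respond as well? And where does each step end?

We need energies now. Barriers are counted from the separated molecules; unless something else is named they are given in electronic energy, in the gas phase, at ωB97M-V/def2-TZVP//B3LYP-D3(BJ)/def2-SVP. In the calculation, going from the methyl member to the ethoxy member lowers the barrier in electronic energy above the separated molecules at ωB97M-V/def2-TZVP//B3LYP-D3(BJ)/def2-SVP in the gas phase by 1.5 kcal/mol, from 13.4 kcal/mol to 11.9 kcal/mol.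

Now to the two transition states, one member beside the other. In each, the reacting atoms form a ring of five atoms. We take the bonds one at a time: N4-C5 at the changed atom, then C9-C2 at its neighbour. Bond orders are Wiberg bond orders in the IAO basis, at B3LYP-D3(BJ)/def2-SVP. How far along the path does each saddle point lie? For the position on the path, the transition state is early in both members. And what of N4-C5, then C9-C2, and the evenness of the two?

The two members are about the same in the mean share of their change in bond order that the two forming bonds have made, the share of its change in bond order that C9-C2 has made, the share of its change in bond order that N4-C5 has made and the synchronicity, all at the transition state.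

That leaves the end of the step. The products are the rings `CC[C@:9]1(C)[CH:2]=[C:5](C)[N:4]=[N:8]1`, with a methyl group on C5, and `CCO[C:5]1=[CH:2][C@@:9](C)(CC)[N:8]=[N:4]1`, with an ethoxy group on C5. For the whole step, the reaction energy in electronic energy between the separate, relaxed molecules of the two sides at ωB97M-V/def2-TZVP//B3LYP-D3(BJ)/def2-SVP in the gas phase for the methyl member, -60.0 kcal/mol, is higher than that for the ethoxy member, -69.2 kcal/mol.

A second pair of barriers remains: the barrier in electronic energy above the separated molecules at B3LYP-D3(BJ)/def2-SVP in the gas phase for the ethoxy member, 8.4 kcal/mol, is lower than that for the methyl member, 10.3 kcal/mol.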